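`CS[C@@H]1[C@@H](C)[C@@H:2]2[CH:5]=[N:9][C@H:6]1[N:8]=[N:1]2>>CS[C@@H]1[C@@H](C)[CH:2]=[CH:5][N:9]=[CH:6]1.[N:1]#[N:8]`

`C[C@@H]1[C@@H](C=O)[C@@H:6]2[N:8]=[N:1][C@H:2]1[CH:5]=[N:9]2>>C[C@@H]1[C@@H](C=O)[CH:6]=[N:9][CH:5]=[CH:2]1.[N:1]#[N:8]`

Each of the two reactions drawn here, read from left to right, is a retro-Diels-Alder loss of dinitrogen from the bridged adduct of an azine and an alkene or allene.

One swap separates the two: the methylthio member has a methylthio group where the formyl member has a formyl group. Everything else in the connectivity is shared, so one description does for both. Each molecule is a bridged bicycle with bridgeheads C2 and C6, and three two-atom bridges run between them: the azo unit N1-N8, the imine unit C5-N9, and a pair of saturated ring carbons. Those two carbons carry the substituents. The one bonded to C6 bears the varied group, which puts that group next to a reacting atom and on none of them. The one bonded to C2 bears a methyl group in both members.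

In both reactions C2-N1 breaks and N8-C6 breaks, and no new pair of atoms gets joined. N1-N8 rises to a triple bond, C2-C5 rises to a double bond, C6-N9 rises to a double bond, and N9-C5 drops to a single bond. N1 and N8 leave as dinitrogen. The other product is one six-membered ring containing a single nitrogen, with the methyl group and the varied group still on their original carbons.

Two barriers that lie 1.0 kcal/mol or less apart count as too close to call; all barriers here are electronic energies in the gas phase; one set of geometries, from B3LYP-D3(BJ)/def2-SVP, serves both levels; either member's barrier starts from the reactant at its lowest located minimum.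

At B3LYP-D3(BJ)/def2-SVP one finds a barrier of 7.0 kcal/mol for the methylthio member and of 8.0 kcal/mol for the formyl member; the gap, 1.0 kcal/mol, is too close to call.

For the methylthio member the barrier at ωB97M-V/def2-TZVP is 10.2 kcal/mol, for the formyl member it is 11.8 kcal/mol: the two lie 1.6 kcal/mol apart, and the methylthio member has the lower barrier.

Going from B3LYP-D3(BJ)/def2-SVP to ωB97M-V/def2-TZVP, the barrier of the methylthio member moves by +3.2 kcal/mol, that of the formyl member by +3.8 kcal/mol; the gap between the two, counted as the formyl member's barrier less the methylthio member's, changes from +1.0 kcal/mol to +1.6 kcal/mol, by 0.6 kcal/mol.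

Across 416 counted pairs of 385 reactions in this class, a barrier's move has a median size of 3.4 kcal/mol, a gap's move one of 0.2 kcal/mol, and eight of ten gaps move by no more than 0.4 kcal/mol; of the 71 pairs whose gap is called at B3LYP-D3(BJ)/def2-SVP, the order at ωB97M-V/def2-TZVP is the same in 56, the reverse in none and too close to call in 15; this pair is among those counted.

When a further pair of the class is taken up, the gap at ωB97M-V/def2-TZVP is estimated as the gap at B3LYP-D3(BJ)/def2-SVP, plus or minus 0.4 kcal/mol in eight cases of ten; the barriers themselves move at least twice as far: 3.4 kcal/mol in the median against 0.2 kcal/mol; what is counted is what the change of level does to a pair's gap, not the error of either level.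

This pair's gap moves by 0.6 kcal/mol, beyond the allowance of 0.4 kcal/mol; at B3LYP-D3(BJ)/def2-SVP the two are too close to call; at ωB97M-V/def2-TZVP the methylthio member has the lower barrier.

How often such an estimate holds was counted on some computed cases of the class; for further cases it may hold less often.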